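Where between the separated molecules and the product does the saddle point of this step lie?

Start from the drawing: `C[C:2]#[N+:4][S-:3].C/[CH:9]=[N:1]/c1ccc(F)cc1>>C[C:2]1=[N:4][S:3][C@H:9](C)[N:1]1c1ccc(F)cc1`

The step drawn here, read from left to right, is a 1,3-dipolar cycloaddition of a nitrile sulfide to an imine.

Partner A is `C[C:2]#[N+:4][S-:3]`, which bears C2, S3 and N4, and partner B is `C/[CH:9]=[N:1]/c1ccc(F)cc1`, which bears N1 and C9.

Reading the drawing, two bonds form, C2-N1 and S3-C9. N1-C9 drops to a single bond. C2-N4 goes from a triple bond to a double bond as drawn. Partner A is drawn with a formal plus on N4 and a formal minus on S3, and the product carries neither. The product holds a five-membered ring. A methyl group sits on C2, C9 bears a methyl group and a hydrogen, and N1 bears the fluorophenyl ring.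

Open points for later me: how long are the two new bonds at the saddle point, and what does each partner pay to get there?

Lengths come first. The optimised structure has C2-N1 at 2.02 Å and S3-C9 at 2.72 Å at the transition state.

The charges are IAO charges and the bond orders are of Wiberg's kind, in the IAO basis, at B3LYP-D3(BJ)/def2-SVP.

Do the two bonds differ in progress? C2-N1 stands at 30% of its change in bond order at the transition state, and S3-C9 stands at 26% of its change in bond order. For the pair, at the transition state, C2-N1 and S3-C9 are about equally far along, with a synchronicity of 0.94 at the transition state. The two drawn multiple bonds at that point show a C2-N4 bond order of 2.20 at the transition state and an N1-C9 bond order of 1.61. On the path as a whole, the saddle point is early.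

What motion crosses the saddle point? The structure has a single imaginary frequency of 340i cm-1, and of the stretching of the two forming bonds in the imaginary mode, C2-N1 makes up 83%.

Which pair of frontier orbitals lies closer across the two partners? The gap from the HOMO of partner B to the LUMO of partner A at B3LYP-D3(BJ)/def2-SVP, 6.0 eV, is larger than the gap from the HOMO of partner A to the LUMO of partner B at B3LYP-D3(BJ)/def2-SVP, 4.7 eV.

Energies now. What follows is electronic energy with zero-point energy at ωB97M-V/def2-TZVP on geometries from B3LYP-D3(BJ)/def2-SVP in the gas phase, with each barrier counted from the separated molecules, wherever nothing else is named.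

What does it cost to bend each partner into the shape it has at the saddle point? The electronic distortion energy of partner B at B3LYP-D3(BJ)/def2-SVP in the gas phase, 3.4 kcal/mol, is smaller than that of partner A, 17.6 kcal/mol. Set against those costs stands an electronic interaction energy of -23.5 kcal/mol between the two distorted partners at the transition state at B3LYP-D3(BJ)/def2-SVP in the gas phase.

How high is the climb, then? The calculation gives a 3.0 kcal/mol barrier above the separated molecules, in electronic energy with zero-point energy at ωB97M-V/def2-TZVP//B3LYP-D3(BJ)/def2-SVP in the gas phase.

And where does the step end? It ends with a reaction energy of -40.9 kcal/mol between the separate, relaxed molecules of the two sides, in electronic energy with zero-point energy at ωB97M-V/def2-TZVP//B3LYP-D3(BJ)/def2-SVP in the gas phase.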